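The ring of atoms in which the bonds change is my starting point, and I read it off the step as drawn: `[N-:9]=[N+:5]=[O:3].c1ccc(C[C:8]#[CH:4])nc1>>c1ccc(C[c:8]2[o:3][n:5][n:9][cH:4]2)nc1`

At the saddle point the reacting atoms form a ring of five: O3, N5, N9, C4 and C8. I place them one by one. O3 and N9 are the two ends of the nitrous oxide, with N5 between them. C8 and C4 are the two alkyne carbons. C8 carries the methylene group that leads to the pyridine ring, and C4 carries a hydrogen. Two bonds form: O3-C8 and N9-C4.

The step drawn here, read from left to right, is a 1,3-dipolar cycloaddition of nitrous oxide to an alkyne.

I take the saddle point and the minima on both sides as optimised at B3LYP-D3(BJ)/def2-SVP. Every other level is a single point on those structures. Two questions are open. How high is the barrier at each level? How far does each level stand from the geometry's own?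

I fix the convention now: the level is B3LYP-D3(BJ)/def2-SVP in the gas phase, the energies are given in electronic energy and a barrier is counted from the separated molecules, unless something else is named.

I begin at home, where the step has a barrier of 23.4 kcal/mol at B3LYP-D3(BJ)/def2-SVP in the gas phase, in electronic energy, above the separated molecules. The first single point brings a barrier of 27.3 kcal/mol at B3LYP/def2-SVP//B3LYP-D3(BJ)/def2-SVP in the gas phase, in electronic energy, above the separated molecules. I move on to the next functional, which gives a barrier of 26.0 kcal/mol at PBE0-D3(BJ)/def2-TZVP//B3LYP-D3(BJ)/def2-SVP in the gas phase, in electronic energy, above the separated molecules. The last two levels share one functional and differ in basis set. The first of this pair gives a barrier of 28.0 kcal/mol at ωB97X-D/def2-SVP//B3LYP-D3(BJ)/def2-SVP in the gas phase, in electronic energy, above the separated molecules. The second gives a barrier of 31.3 kcal/mol at ωB97X-D/def2-TZVP//B3LYP-D3(BJ)/def2-SVP in the gas phase, in electronic energy, above the separated molecules.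

Now I turn to the two ends of the path, in the same order of levels. I start with a reaction energy of -46.1 kcal/mol at B3LYP-D3(BJ)/def2-SVP in the gas phase, in electronic energy, between the separate, relaxed molecules of the two sides. Next comes a reaction energy of -42.1 kcal/mol at B3LYP/def2-SVP//B3LYP-D3(BJ)/def2-SVP in the gas phase, in electronic energy, between the separate, relaxed molecules of the two sides. Then I have a reaction energy of -47.9 kcal/mol at PBE0-D3(BJ)/def2-TZVP//B3LYP-D3(BJ)/def2-SVP in the gas phase, in electronic energy, between the separate, relaxed molecules of the two sides. The pair with one functional brings a reaction energy of -49.3 kcal/mol at ωB97X-D/def2-SVP//B3LYP-D3(BJ)/def2-SVP in the gas phase, in electronic energy, between the separate, relaxed molecules of the two sides. Its partner brings a reaction energy of -43.5 kcal/mol at ωB97X-D/def2-TZVP//B3LYP-D3(BJ)/def2-SVP in the gas phase, in electronic energy, between the separate, relaxed molecules of the two sides.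

That leaves the shifts in the barrier, level by level. I take the dispersion term on its own: at B3LYP-D3(BJ)/def2-SVP, in electronic energy, the D3(BJ) dispersion term lowers the barrier, counted from the separated molecules, by 3.9 kcal/mol. On to the next level: with B3LYP-D3(BJ)/def2-SVP as the reference, PBE0-D3(BJ)/def2-TZVP//B3LYP-D3(BJ)/def2-SVP gives a barrier, counted from the separated molecules, that is 2.6 kcal/mol higher, in electronic energy in the gas phase. Then the pair that differs in basis set. With B3LYP-D3(BJ)/def2-SVP as the reference, ωB97X-D/def2-SVP//B3LYP-D3(BJ)/def2-SVP gives a barrier, counted from the separated molecules, that is 4.6 kcal/mol higher, in electronic energy in the gas phase. And for its partner, with B3LYP-D3(BJ)/def2-SVP as the reference, ωB97X-D/def2-TZVP//B3LYP-D3(BJ)/def2-SVP gives a barrier, counted from the separated molecules, that is 7.9 kcal/mol higher, in electronic energy in the gas phase.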